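The forecaster could see the two drawn structures, the list of bonds that change, and the level and medium of the calculation. No energy, no distance and no bond order was in view. The reactant is `[H]/N=C(/C)O[CH:9]=[O:1]` and the product is `[H]/N=C(/C)[O+]=[C-:9][OH:1]`.

What has to happen can be read from the drawing. H9 sits on the formyl carbon C9 and ends on the carbonyl oxygen O1. C9-H9 breaks and O1-H9 forms. C9, O1 and H9 are the three reacting atoms, and they make a ring of three atoms at the transition state.

How did the forecaster reason toward the barrier? The forecaster pictured a tight cyclic arrangement with the hydrogen roughly midway between carbon and oxygen. It reasoned that the shift should be costly because the bond from carbon to hydrogen would be stretched a long way while only a weak, bent contact to oxygen would compensate. The forecaster thought that the neighbouring ester oxygen and the imidate nitrogen beyond it would support the carbene-like carbon of the product, and that this would take something off the barrier.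

Where did it expect the saddle point to lie? The forecaster judged that the product should remain much above the ester in energy. It concluded that the transition state should therefore look like the product, with C9-H9 well stretched and O1-H9 expected to be close to a long but genuine bond.

What geometry does the calculation give? The hydrogen starts with C9-H9 measuring 1.11 Å at the reactant end of the path, and the saddle point shows O1-H9 at 1.22 Å and C9-H9 at 1.25 Å at the transition state. The calculation also finds a single imaginary frequency of 1937i cm-1, and the path runs in one stage.

How far have the bonds changed there? In what comes next, by bond order is meant the Wiberg bond order in the IAO basis, by charge the IAO charge. The calculation gives a bond order of 0.53 for C9-H9 at the transition state and a bond order of 0.32 for O1-H9. On the measure of progress, the two forming and breaking bonds have made 38% of their change in bond order on average.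

How high is the climb? For the energies, energies are given in electronic energy at B3LYP-D3(BJ)/def2-SVP in the gas phase, unless something else is named, and a barrier is counted from the minimum at the reactant end of the path. The calculation gives a barrier of 81.4 kcal/mol in electronic energy above the minimum at the reactant end of the path at B3LYP-D3(BJ)/def2-SVP in the gas phase. The end point of the step lies at a reaction energy of 46.7 kcal/mol in electronic energy between the minima at the two ends of the path at B3LYP-D3(BJ)/def2-SVP in the gas phase.

Now the guesses, one at a time. On the distance from oxygen to hydrogen: the blind forecast of 1.28 Å for O1-H9 at the transition state came out 0.06 Å too long, which counts as a hit. On the distance from carbon to hydrogen: the forecast of 1.22 Å for C9-H9 came out 0.03 Å too short, which counts as a hit. On the energy: the blind forecast of 72.0 kcal/mol for the barrier in electronic energy above the minimum at the reactant end of the path at B3LYP-D3(BJ)/def2-SVP in the gas phase came out 9.4 kcal/mol too low. On the place of the saddle point along the path: the blind forecast that the transition state would be late does not hold: the saddle point is early.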